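The ring of atoms in which the bonds change can be read from the reaction as drawn, `COC(=O)C[N:4]=[N+:2]=[N-:3].c1coc([C:9]#[CH:8])n1>>COC(=O)C[n:4]1[n:2][n:3][c:9](-c2ncco2)[cH:8]1`: at the saddle point it holds five reacting atoms, N4, N2, N3, C9 and C8. As drawn, from left to right, this step is a 1,3-dipolar cycloaddition of an azide to an alkyne. The azide, `COC(=O)C[N:4]=[N+:2]=[N-:3]`, is the methyl ester of azidoacetic acid. Its three nitrogens form a chain: N4 carries the carbon substituent, N2 is the middle nitrogen with the formal positive charge, and N3 is the terminal nitrogen with the formal negative charge. On N4 sits a methylene group, and that methylene is bonded to the carbonyl carbon of the ester group, whose single-bonded oxygen carries the methyl group. N3 bears no substituent, and N2 is bonded to nitrogen alone. The alkyne, `[CH:8]#[C:9]c1ncco1`, is terminal: C8 bears one hydrogen, and C9 bears an oxazole ring. The oxazole is attached through its ring carbon between the ring oxygen and the ring nitrogen, so the atom next to C9 carries both of these heteroatoms. Two bonds form in this step: N4-C8 joins the substituted azide nitrogen to the hydrogen-bearing alkyne carbon, and N3-C9 joins the terminal azide nitrogen to the alkyne carbon that carries the oxazole. N4-N2, N2-N3 and C8-C9 remain as bonds between the same atoms, drawn in the product as bonds of the new ring, and the formal charges on N2 and N3 are gone from the drawing. The product, `COC(=O)C[n:4]1[cH:8][c:9](-c2ncco2)[n:3][n:2]1`, is a triazole with three adjacent ring nitrogens. The ester side chain stands on N4 through its methylene group, the oxazole stands on C9, and C8 keeps its hydrogen. N2 and N3 carry no substituent. The ring carbon bearing the oxazole is bonded to N3 and the ring carbon bearing hydrogen is bonded to N4, so the two substituents of the triazole stand on N4 and C9, separated by C8. The ester group and the oxazole ring are drawn unchanged from reactant to product. Counted from the complex of the two partners, the energies are electronic, at B3LYP-D3(BJ)/def2-SVP in the gas phase; how far a bond has come is measured by the share made of its change in Wiberg bond order from end to end of the path. This step's barrier is 22.0 kcal/mol and its reaction energy -68.4 kcal/mol. The saddle point has N4-C8 at 2.04 Å (bond order 0.36) and N3-C9 at 2.30 Å (bond order 0.25). There the two forming bonds have come 24% of their way on the mean; in its class, 204 steps computed alike, the median is 22% and eight of ten lie between 21% and 24%: this step lies at the upper edge of that span, within a point of its end. Halved at the median of their reaction energies, -66.6 kcal/mol, these steps show a median of 21% at the saddle points of the more downhill half and of 22% in the other half: within a point of each other: in this class the two halves do not part; this step is of the more downhill half. Three classes, computed alike and ordered by their median reaction energies, each with that median and, behind it, the median of how far the bonds have come at its saddle points: this step's class, 204 steps: -66.6 kcal/mol, 22%; a transfer of two hydrogens from formic acid to a carbonyl group, drawn as one step, 198 steps: -17.6 kcal/mol, 42%; a 1,3-silyl shift of an allylsilane, 181 steps: +4.2 kcal/mol, 51%. Within 2 points of the median of this step's class: there lie eight of ten or more of its steps, and so much a next step of the class has to allow for.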